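The bonds that have to be made in `CC(C)(C)[C:3]#[N+:2][S-:6].[CH:9]#[CH:4]>>CC(C)(C)[c:3]1[n:2][s:6][cH:4][cH:9]1` are C3-C9 and S6-C4. The step drawn here, read from left to right, is a 1,3-dipolar cycloaddition of a nitrile sulfide to an alkyne.

What does the nitrile sulfide bring? In `CC(C)(C)[C:3]#[N+:2][S-:6]` three atoms form a chain: C3, N2 and S6, linked in that order. C3 and N2 are joined by a triple bond, and a single bond joins N2 to S6. N2 carries a formal positive charge and S6 a formal negative charge. C3 and S6 are the two ends of the chain, and these are the atoms that take up the new bonds.

What does the other partner bring? `[CH:9]#[CH:4]` is acetylene: two carbons, C9 and C4, joined by a triple bond. Each carries one hydrogen and nothing else. As drawn, the two carbons differ by their labels alone, so the labels record which end goes where: C9 goes to C3, and C4 goes to S6.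

Which groups sit at the reacting atoms? C3 bears a tert-butyl group: a quaternary carbon is bonded directly to C3 and holds three methyl groups. N2 is bonded to its two neighbours in the chain and to nothing else. S6 is bonded to N2 alone and carries no substituent. C9 and C4 bear hydrogen. Of the four atoms that take up new bonds, then, C3 alone carries a carbon substituent.

What becomes of the multiple bonds? In the reactants, C3-N2 and C9-C4 are both drawn as triple bonds. Each of them ends up as a bond of the new ring, and neither stays triple. No bond breaks outright in this step as drawn, and the sulfur stays bonded to the nitrogen.

What does the product look like? `CC(C)(C)[c:3]1[n:2][s:6][cH:4][cH:9]1` is a five-membered ring, an isothiazole, which runs from C3 through N2, S6, C4 and C9 and back to C3. The tert-butyl group stays on C3, between N2 and C9 in the ring. C9 and C4 each keep their hydrogen, and C4 is now the ring neighbour of S6. The product is drawn neutral, with the formal charges of the nitrile sulfide gone.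

How far a bond has come means the share that it has made of its change in Wiberg bond order between the path's two ends; energies are electronic, at B3LYP-D3(BJ)/def2-SVP, in the gas phase, counted from the complex of the two partners. 12.7 kcal/mol is the barrier, -75.5 kcal/mol the reaction energy. The saddle point has C3-C9 at 2.30 Å (bond order 0.23) and S6-C4 at 2.78 Å (bond order 0.22). 18%: so far, on the mean, the two forming bonds have come at the saddle point; over 205 steps of the class, computed alike, the median is 18%, and the middle eight tenths run from 16% to 20%: this step lies inside that span. Of these steps the half with a reaction energy of -75.4 kcal/mol or under has its saddle points at a median of 17%, the other half at 19%: in this class the bonds have come less far at the saddle points of the more downhill steps; this step is of the more downhill half. Over 87 classes computed alike the classes' saddle points lie at a median of 27% in the most downhill third of the classes, by their median reaction energies (-107.9 kcal/mol to -31.5 kcal/mol), of 39% in the middle third and of 51% in the third at the uphill end (-9.5 kcal/mol to +39.7 kcal/mol); this step's class, at -75.4 kcal/mol, stands in the first third; for related steps textbooks know this direction, the more downhill the earlier the saddle point, as the Hammond postulate. Eight of ten or more of the steps of this step's class keep within 2 points of its median; allow for as much on a next step of the class; less far the more downhill that next step is.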